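`C[S@:4](=[O:3])[S:1][CH2:8]Cc1ccccc1`

A methyl group sits on the reacting sulfur S4, and a benzyl group sits on the reacting carbon C8, in `C[S@:4](=[O:3])[S:1][CH2:8]Cc1ccccc1>>C[S:4][OH:3].c1ccc(C[CH:8]=[S:1])cc1`.

The step drawn here, read from left to right, is a syn elimination of a thiosulfinate over five centres, giving a thiocarbonyl compound and a sulfenic acid.

What is the molecule on the left? In `C[S@:4](=[O:3])[S:1][CH2:8]Cc1ccccc1`, S4 has a double bond to O3 and a single bond to the second sulfur, S1, and S4 is a stereocentre as drawn. S1 is joined to C8, a methylene carbon. H8 is one of the two hydrogens on that carbon, and it is the one that moves.

What stands on the right? `C[S:4][OH:3]` is the sulfenic acid: S4 has a single bond to O3, and O3 carries the former H8. The stereocentre of the left side is gone here. `[S:1]=[CH:8]Cc1ccccc1` is the thiocarbonyl compound, in which C8 has a double bond to S1.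

Which bonds differ between the two sides? H8-O3 is the new bond. H8-C8 breaks. S1-S4 breaks, and this parts the two sulfur atoms. S4-O3 drops to a single bond, and C8-S1 rises to a double bond.

Which atoms take part at the transition state? H8, O3, S4, S1 and C8 form a ring of five atoms there.

Throughout this class one molecule becomes two; for both reaction energies the reactant side's energy is taken off the product side's: a difference between the separate, relaxed molecules of the two sides; the level is B3LYP-D3(BJ)/def2-SVP in the gas phase, for geometries and harmonic frequencies too; each species counts as an ideal gas at 1 atm, 298.15 K.

This step's reaction energy is 19.0 kcal/mol in electronic energy and 3.4 kcal/mol in free energy: a correction of -15.6 kcal/mol.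

By itself the entropy term is -13.8 kcal/mol: each of the two products has translation and rotation of its own, where the one reactant had a single share; zero-point energy and thermal enthalpy make up the other -1.8 kcal/mol of the correction.

Class aside, over 8,144 computed steps in which one molecule becomes two, none larger than 24 non-hydrogen atoms, the correction has a median of -15.1 kcal/mol, and four in five lie between -17.1 kcal/mol and -13.3 kcal/mol; a step of an unknown class can go by this: take 15.1 kcal/mol off its electronic reaction energy, give or take 2.0 kcal/mol. The margin is too narrow for some kinds of splitting, though, which take off about 18 kcal/mol.

For the 83 steps counted in this class alone the correction has a median of -14.2 kcal/mol and spans -15.4 kcal/mol to -13.5 kcal/mol in four cases of five; this step's own correction lies under that range.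

The reaction energy in free energy of a further step of this class is estimated by its electronic reaction energy less 14.2 kcal/mol, the margin being 1.2 kcal/mol (how far that range reaches from its median); both margins are on the correction between the two kinds of energy, neither on the level's own error.

For this step the coarser estimate is 3.9 kcal/mol, the computed value 3.4 kcal/mol: 0.5 kcal/mol away, inside the coarser rule's margin of 2.0 kcal/mol.

The class's rule on this step: 19.0 kcal/mol less 14.2 kcal/mol gives 4.8 kcal/mol, 1.4 kcal/mol from the computed 3.4 kcal/mol, outside the class's margin of 1.2 kcal/mol; the nearer estimate is the coarser one.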